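Let us put the step on the board and read it slowly: `[C@:6]([O-:3])(Oc1ccccc1)(OC(C)(C)C)[NH2+:11][C@H](CC1CCCCC1)C(=O)N1[C@H](C(=O)NCc2cc(ccc2CO)Cl)CCC1.[nH:5]1cccc[c:1]1=[O:2]>>c1cc(c(CNC([C@@H]2CCCN2C(=O)[C@@H](CC2CCCCC2)[NH:11][C@@:6](OC(C)(C)C)([OH:3])Oc2ccccc2)=O)cc1Cl)CO.c1cc[n:5][c:1](c1)[OH:2]`.

The forecaster saw only these structures and thought about the charges before anything else. The forecaster reasoned that separated charges on nearby atoms would be very costly in the gas phase. It expected neutralizing them to supply a large driving force, and it concluded that the barrier should be low. The forecaster argued that zero-point and thermal corrections would shrink that barrier further.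

Now we read the drawing ourselves. The pyridone is a six-membered ring. Its N5 carries H5 and its C1 carries O2. In the substrate, C6 carries a tert-butoxy group, a phenoxy group, O3 and N11. O3 bears a formal negative charge, and N11 bears a formal positive charge and holds H11. In the products the former H5 sits on O3, the former H11 sits on O2, and N5 bears no hydrogen. We count two bonds that form, O3-H5 and H11-O2, and two that break, N11-H11 and N5-H5.

The forecaster expected an uneven transfer, with N5-H5 stretched more than N11-H11. It reasoned that O3 would be the strongest base present, so N5-H5 should be clearly stretched at the saddle point. The forecaster assumed that H11 would move late, so N11-H11 should be only moderately stretched. It expected the pull of O2 to loosen that bond somewhat.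

Now to the calculation. In kind, the step is a proton relay via 2-pyridone which converts a zwitterionic tetrahedral adduct into the neutral form. Both energies and geometries were computed with OrbMol v2 (a neural network potential). Gas-phase free energy (low modes treated after Grimme, 298 K, 1 atm) is meant, counted from the starting minimum; at the start of the path the molecules lie together as a single complex.

We write a reaction energy of -3.0 kcal/mol from one end of the path to the other, where the products lie together as one complex on the board. The climb comes out as a barrier that comes to 1.7 kcal/mol. The blind guess of 2.5 kcal/mol for the barrier came out 0.8 kcal/mol too high. The barrier starts from one conformer and arrangement of the partners, and a lower one may exist.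

Look next at the two new bonds. The saddle point shows O3-H5 of length 1.46 Å in the transition state, and the product shows O3-H5 of length 1.00 Å at the path's end. For the other new bond, the saddle point has H11-O2 at 1.18 Å in the transition state, and the product has H11-O2 at 0.99 Å in the path's last minimum. GFN2-xTB gave the bond orders, of Wiberg's kind. The saddle point carries a bond order of 0.20 for O3-H5 at the saddle and a bond order of 0.47 for H11-O2. Around O3 and O2 we find a bond order of 1.22 for C6-O3 and a bond order of 1.34 for O2-C1.

That leaves the bonds that break, where the saddle point has a bond order of 0.40 for N11-H11 and a bond order of 0.68 for N5-H5. For the lengths, we set N11-H11 measuring 1.05 Å at the reactant end of the path beside N11-H11 at 1.33 Å in the transition structure. The guess of 1.17 Å for N11-H11 lay 0.16 Å too short. The other breaking bond gives N5-H5 of length 1.04 Å at the path's reactant end beside N5-H5 of length 1.10 Å at the saddle. The guess of 1.30 Å for N5-H5 proved 0.20 Å too long. The potential was built to copy ωB97M-V in def2-TZVPD. To match DFT on similar steps, the energy of the saddle point was lowered by three tenths of a kcal/mol.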